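`C[CH:6]=[C:5]=O.C1COC([CH:7]=[O:9])O1`

Two bonds form, C6-C7 and C5-O9. In the same step C6-C5 drops to a single bond, and C7-O9 drops to a single bond.

One partner is methylketene, `C[CH:6]=[C:5]=O`. Its chain runs from a methyl group to C6, on to C5, and ends in an oxygen. C6 holds the methyl group and one hydrogen. C5 holds only C6 and that oxygen, with a double bond to each.

The other partner is an aldehyde, `C1COC([CH:7]=[O:9])O1`. Its formyl group consists of C7, O9 and one hydrogen on C7, with a double bond between C7 and O9. The remaining bond of C7 goes to a ring carbon. That ring has five members: two oxygens, one carbon between them on one side, and a two-carbon bridge on the other. The carbon between the two oxygens is the one that bears the formyl group, and it has a hydrogen of its own.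

The product is `C[C@H:6]1[C:5](=O)[O:9][C@@H:7]1C1OCCO1`. Every atom of both partners ends up in it, and no hydrogen moves. Its new ring has four members, three carbons and one oxygen, and it is a cyclic ester. Going round that ring, one meets C6, C5, O9 and C7 in that order. C5 is the carbonyl carbon of the ester and still carries the oxygen it had in the ketene, now as its only double bond. O9 is the ester's ring oxygen. The methyl group stays on C6, next to the carbonyl carbon, and C6 keeps its hydrogen. The five-membered ring comes through whole and hangs on C7, next to O9, and C7 keeps its hydrogen as well. C6 and C7 are both stereocentres in the product as drawn.

A card of this reaction's class is counted over 36 reactions that we have computed ourselves, each with a path that joins its two ends; each is, as drawn, a [2+2] cycloaddition of a ketene with a carbonyl compound to a beta-lactone; all of them pair a monosubstituted ketene with an aliphatic aldehyde, and vary in the group on the ketene's end carbon and in the group that bears the formyl group. A barrier counts from the separated molecules; all energies are electronic, at ωB97M-V/def2-TZVP//B3LYP-D3(BJ)/def2-SVP in the gas phase. The card's barriers have a median of 17.1 kcal/mol; eight of ten lie between 11.7 kcal/mol and 22.3 kcal/mol. With each member left out in turn, the median of the others misses its barrier by 3.3 kcal/mol on the mean and comes within two kcal/mol for 44% of them. For this reaction the estimate, the median of the other members, is 17.0 kcal/mol. The calculation gives a barrier of 18.6 kcal/mol. That lies inside the span of the card's middle eight tenths. The estimate came out 1.6 kcal/mol too low, a miss smaller than the card's mean error of 3.3 kcal/mol. At the saddle point, C6-C7 measures 2.17 Å to 2.48 Å in eight of ten of the card's reactions, 2.31 Å by the card's estimate and 2.17 Å in the calculation; C5-O9 measures 1.66 Å to 1.99 Å in eight of ten of the card's reactions, 1.87 Å by the card's estimate and 1.94 Å in the calculation. By how far its bonds have changed, this is an early transition state.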